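`C[CH:4]([N:7](N)[CH:5]=[O:1])[CH3:6]`

The formyl carbon C5 carries the hydrogen H5 and the oxygen O1, and it sits on the nitrogen N7. N7 also bears an amino group and the isopropyl carbon C4. One of the two methyl groups on C4 is the labelled C6. The reactant `CC(C)N(N)C=O` thus holds a formyl group and an isopropyl group on one nitrogen, with the amino group as its third neighbour.

The step as drawn is `C[CH:4]([N:7](N)[CH:5]=[O:1])[CH3:6]>>[O+:1]#[C-:5].C/[CH:4]=[N:7]\N.[CH4:6]`. One molecule gives three. Reading the labels across the arrow, C6-H5 forms, while C5-H5, C4-C6 and N7-C5 break. C4-N7 rises to a double bond, and C5-O1, drawn double in the reactant, is drawn triple in `[C-:5]#[O+:1]`. H5 ends on C6 in methane, C5 and O1 end as carbon monoxide, and C4 keeps its other methyl group while N7 keeps its amino group. At the saddle point, five of the six named atoms form a ring, and a bond that changes lies outside it.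

The saddle point and the minima on both sides of it were optimised at B3LYP-D3(BJ)/def2-SVP in the gas phase, and every other level here is a single point on those structures. How high does the saddle point stand above the reactant end of the path? For the energies, the level is B3LYP-D3(BJ)/def2-SVP in the gas phase and the energies are given in electronic energy, unless something else is named; a barrier is counted from the minimum at the reactant end of the path. The calculation gives a barrier of 95.5 kcal/mol in electronic energy above the minimum at the reactant end of the path at B3LYP-D3(BJ)/def2-SVP in the gas phase.

What do the other levels give for this saddle point? We take them one functional after another. The first single point brings a barrier of 96.1 kcal/mol in electronic energy above the minimum at the reactant end of the path at B3LYP/def2-SVP//B3LYP-D3(BJ)/def2-SVP in the gas phase. The second comes out with a barrier of 99.7 kcal/mol in electronic energy above the minimum at the reactant end of the path at M06-2X/def2-TZVP//B3LYP-D3(BJ)/def2-SVP in the gas phase. The third arrives at a barrier of 99.4 kcal/mol in electronic energy above the minimum at the reactant end of the path at ωB97M-V/def2-TZVP//B3LYP-D3(BJ)/def2-SVP in the gas phase.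

And the two ends of the path? Each of the four levels also carries a number for the minima alone, taken here in the same sequence. The series opens with a 30.7 kcal/mol reaction energy in electronic energy between the minima at the two ends of the path at B3LYP-D3(BJ)/def2-SVP in the gas phase. Next stands a 28.4 kcal/mol reaction energy in electronic energy between the minima at the two ends of the path at B3LYP/def2-SVP//B3LYP-D3(BJ)/def2-SVP in the gas phase. Then comes a 26.3 kcal/mol reaction energy in electronic energy between the minima at the two ends of the path at M06-2X/def2-TZVP//B3LYP-D3(BJ)/def2-SVP in the gas phase. The series closes with a 25.0 kcal/mol reaction energy in electronic energy between the minima at the two ends of the path at ωB97M-V/def2-TZVP//B3LYP-D3(BJ)/def2-SVP in the gas phase.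

One question remains open: how far does the barrier at each single point lie from the barrier at the level of the optimisation? The three answers come in the sequence used for the barriers. To begin, in electronic energy in the gas phase, the change from B3LYP-D3(BJ)/def2-SVP to B3LYP/def2-SVP//B3LYP-D3(BJ)/def2-SVP moves the barrier, counted from the minimum at the reactant end of the path, by 0.6 kcal/mol, which counts as about the same. Next, in electronic energy in the gas phase, the change from B3LYP-D3(BJ)/def2-SVP to M06-2X/def2-TZVP//B3LYP-D3(BJ)/def2-SVP raises the barrier, counted from the minimum at the reactant end of the path, by 4.2 kcal/mol. Finally, in electronic energy in the gas phase, the change from B3LYP-D3(BJ)/def2-SVP to ωB97M-V/def2-TZVP//B3LYP-D3(BJ)/def2-SVP raises the barrier, counted from the minimum at the reactant end of the path, by 3.9 kcal/mol.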